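At the reactant end of the path, the two partners stand as drawn, with every bond in its place. The whole step, with the reacting atoms labelled, is `O=C1CC[N+:8](=[CH2:1])[N-:6]1.COC[N:9]=[CH2:4]>>COC[N:9]1[CH2:1][N:8]2CCC(=O)[N:6]2[CH2:4]1`. As drawn, from left to right, this step is a 1,3-dipolar cycloaddition of an azomethine imine to an imine.

Take the left-hand partner, `[CH2:1]=[N+:8]1CCC(=O)[N-:6]1`. It is a five-membered ring made of two neighbouring nitrogens, a carbonyl carbon and two methylene groups. N8 carries the formal positive charge and a double bond out to the methylene carbon C1. N6, its neighbour in the ring, carries the formal negative charge and is also bonded to the carbonyl carbon. With a plus and a minus, this partner is neutral overall. The right-hand partner, `[CH2:4]=[N:9]COC`, is an open-chain imine with no formal charges: the methylene carbon C4 is double-bonded to N9, and N9 bears the methoxymethyl group. Each partner therefore offers a methylene carbon and a nitrogen.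

Now read the other side of the arrow, `COC[N:9]1[CH2:1][N:8]2CCC(=O)[N:6]2[CH2:4]1`. It has two five-membered rings that share one edge, and it carries no formal charges. C1 is now bonded to N9, and C4 is bonded to N6. So C1-N9 forms and N6-C4 forms. C1-N8 drops to a single bond, and N9-C4 drops to a single bond. The carbonyl group and the methoxymethyl group stay as drawn. The transition state in this calculation is endo: the methoxymethyl group on N9 points to the side of N8, the dipole's middle atom.

Two conventions apply to everything that comes next. Energies are given in electronic energy at B3LYP-D3(BJ)/def2-SVP in the gas phase, unless something else is named, and a barrier is counted from the complex of the two partners. Bond orders are Wiberg bond orders in the IAO basis and charges are IAO charges.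

Watch the pair C1 and N9 and the pair N6 and C4. 1% into the stretch of the path in which the bonds change, the electronic energy at B3LYP-D3(BJ)/def2-SVP in the gas phase stands at 2.7 kcal/mol above the complex of the two partners; C1-N9 is 2.64 Å long (bond order 0.06), N6-C4 is 2.51 Å long (0.09).

Where does the transition state lie? The transition state lies at 48% of the stretch of the path in which the bonds change.

How high is the barrier? The calculation finds a barrier in electronic energy above the complex of the two partners at B3LYP-D3(BJ)/def2-SVP in the gas phase that comes to 11.8 kcal/mol, and beside it stands a barrier in electronic energy above the complex of the two partners at ωB97M-V/def2-TZVP//B3LYP-D3(BJ)/def2-SVP in the gas phase that comes to 13.2 kcal/mol.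

Back to the same pairs, C1 with N9 and N6 with C4. 48% into the stretch of the path in which the bonds change, the electronic energy at B3LYP-D3(BJ)/def2-SVP in the gas phase stands at 11.8 kcal/mol above the complex of the two partners; C1-N9 is 1.97 Å long (bond order 0.45), N6-C4 is 2.13 Å long (0.36).

At 48% of that stretch the path is not yet at its end: the energy there lies 35.0 kcal/mol above the minimum at the product end of the path. The step as a whole has a -23.2 kcal/mol reaction energy in electronic energy between the minima at the two ends of the path at B3LYP-D3(BJ)/def2-SVP in the gas phase.

How far have the forming bonds come at the transition state? The two forming bonds have made 39% of their change in bond order at the transition state, on average: by that measure (under 40% early, over 60% late) it is early; where it lies on the way, in per cent of the stretch, is another measure. Along the path the bonds change in one stage.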